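In the reaction `O(c1[c:2]cc(cc1/N=C/c1coc2c(cc(C)cc2)c1=O)[N+]([O-])=O)C[CH:9]=[CH2:7]>>N(=C\c1coc2ccc(C)cc2c1=O)/c1c2OC[CH:9][CH2:7][c:2]2cc(c1)[N+]([O-])=O`, the aromatic ring carbon C2 bears the unpaired electron and stands next to the ring carbon that carries the allyloxy oxygen. The allyl group has the terminal methylene carbon C7 double-bonded to C9, and a methylene links C9 to that oxygen. The bond C7-C2 forms, C7-C9 falls to a single bond, and the unpaired electron sits on C9 in the product. In kind, the step is an attack of an aryl radical on an allyl group that closes a six-membered ring.

The forecaster reasoned that the aryl radical would be very reactive and unstabilised. It expected the gain of a strong carbon-carbon bond at the cost of a pi bond to make the step strongly exothermic, and the transition state should then be early, with a long forming bond. The forecaster thought that simple intermolecular additions of this type would have very small barriers. It reasoned that the short tether would make it harder for C7 to reach the radical orbital at C2, and that this should raise the barrier above that of a simple addition. The ring constraint should also tighten the forming bond slightly.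

The optimised saddle point has a C7-C2 length of 2.32 Å at the saddle point and a C7-C9 distance of 1.34 Å at the transition state. For comparison, the reactant has a C7-C9 length of 1.32 Å at the path's reactant end. The product has C7-C2 at 1.51 Å at the product end and a C7-C9 distance of 1.48 Å at the path's product end. For the forming bond at the transition state, the blind guess of 2.30 Å for C7-C2 at the saddle point ended up 0.02 Å too short.

The origin of both energies and geometries is OrbMol v2, a neural network potential. Turning to the energies, counting starts at the minimum on the reactant side, in gas-phase electronic energy. The ring closure has a 7.6 kcal/mol barrier. The blind forecast of 8.0 kcal/mol for the barrier turned out 0.4 kcal/mol too high. The energy balance of the step is a -38.5 kcal/mol reaction energy, between the path's two minima. A single initial conformer underlies the barrier. The potential stands in for ωB97M-V in def2-TZVPD.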